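`O=c1o[cH:7][cH:5][cH:6][cH:8]1.Cc1ccc([CH:4]=[CH2:9])cc1>>Cc1ccc([C@H:4]2[C@@H:8]3C(=O)O[C@@H:7]([CH:5]=[CH:6]3)[CH2:9]2)cc1`

`O=c1o[cH:7][cH:5][cH:6][cH:8]1.c1ccc(C[CH:4]=[CH2:9])cc1>>O=C1O[C@H:7]2[CH:5]=[CH:6][C@@H:8]1[C@H:4](Cc1ccccc1)[CH2:9]2`

One class holds both reactions shown: taken from left to right as drawn, either one is a Diels-Alder reaction of a 2-pyrone with an alkene.

Same in both: the left-hand side holds the same pyrone, and its partner is a terminal alkene with C9 as the methylene end and C4 as the carbon that bears the group. In the pyrone ring, C7 is bonded to the ring oxygen and C8 to the carbonyl carbon; C5 sits on C7 and C6 on C8. The right-hand side of each reaction is a single molecule, a bridged bicyclic lactone.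

Two bonds form, the same two in both members: C8-C4 forms and C7-C9 forms. As drawn, no bond is lost outright, and every link between atoms on the left-hand side is still there on the right-hand side. The changes among the old links: C8-C6 drops to a single bond, C5-C7 drops to a single bond, C4-C9 drops to a single bond, and C6-C5 rises to a double bond. C7 and C8 are now the bridgeheads.

The one group that changes sits on C4 on both sides, so it stands directly on an atom whose bonds change. In the 4-methylphenyl member, an aromatic ring is bonded directly to C4, and its methyl sits further off, on the ring carbon opposite that attachment. In the benzyl member, a methylene carbon is bonded to C4 and carries an unsubstituted phenyl ring.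

Gas phase and electronic energy are common to the four reaction energies; at neither level is a structure relaxed again: reactants and products stand as optimised at B3LYP-D3(BJ)/def2-SVP; reaction energies are ranked with their signs, the more negative being the lower, and not ranked at 1.0 kcal/mol or less apart; either member's reaction energy is a difference between the separate, relaxed molecules of the two sides: right-hand side less left-hand side.

The reaction energies at B3LYP-D3(BJ)/def2-SVP are -23.3 kcal/mol (the 4-methylphenyl member) and -27.7 kcal/mol (the benzyl member): the benzyl member is lower in reaction energy by 4.4 kcal/mol.

The 4-methylphenyl member has a reaction energy of -17.3 kcal/mol at B3LYP-D3(BJ)/def2-TZVP, the benzyl member one of -21.2 kcal/mol: a difference of 3.9 kcal/mol, and the benzyl member lies lower.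

The difference, the benzyl member's reaction energy less the 4-methylphenyl member's, is itself a reaction energy: that of a formal exchange, the benzyl member's reaction run forwards and the 4-methylphenyl member's run backwards.

From B3LYP-D3(BJ)/def2-SVP to B3LYP-D3(BJ)/def2-TZVP, +6.0 kcal/mol is the shift of the 4-methylphenyl member's reaction energy and +6.5 kcal/mol that of the benzyl member's: the difference goes from -4.4 kcal/mol to -3.9 kcal/mol, a change of 0.5 kcal/mol.

For this class the count runs over 168 pairs, which draw on 123 reactions: the median shift of a reaction energy is 6.5 kcal/mol in size, the median change of a difference 0.4 kcal/mol; eight in ten differences change by 0.8 kcal/mol or less; 118 pairs can be ranked at B3LYP-D3(BJ)/def2-SVP, and at B3LYP-D3(BJ)/def2-TZVP the ranking is unchanged in 109, reversed in none and lost, as too close, in 9; this pair was itself counted for the class.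

Looking ahead to the next pair of this class, carry the difference at B3LYP-D3(BJ)/def2-SVP over unchanged; eight times out of ten the difference at B3LYP-D3(BJ)/def2-TZVP lies within 0.8 kcal/mol of that; the lower member stays the lower in 109 of 118 pairs that can be ranked; for a single reaction energy the median shift is 6.5 kcal/mol: at least twice a difference's 0.4 kcal/mol; the accuracy of either level is not what these counts test.

This pair: a change of 0.5 kcal/mol in the difference, within the 0.8 kcal/mol that covers eight pairs in ten; the benzyl member stays the lower member, at B3LYP-D3(BJ)/def2-SVP and at B3LYP-D3(BJ)/def2-TZVP.

How often such an estimate holds was counted on some computed cases of the class; for further cases it may hold less often.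

B3LYP-D3(BJ)/def2-TZVP puts the reaction energies too high: on the same geometries ωB97M-V/def2-TZVP gives -29.1 kcal/mol for the 4-methylphenyl member and -32.0 kcal/mol for the benzyl member.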